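The place to begin is the drawing, with the groups on and beside the reacting atoms: `CO[C:9]1=[C:3](C)[C@@H:7]2[C:8](C)=[CH:2][C@H:6]1[C:11](=O)[O:4]2>>CO[c:9]1[cH:6][cH:2][c:8](C)[cH:7][c:3]1C.O=[C:11]=[O:4]`. As drawn, from left to right, this step is a retro-Diels-Alder loss of carbon dioxide from the bicyclic adduct of a 2-pyrone and an alkyne.

On the left stands one molecule, a six-membered carbon ring with a bridge across it. The ring runs from C9 to C3, C7, C8, C2 and C6, and from there back to C9. It holds two drawn double bonds, C9-C3 and C2-C8. The bridge is made of C11 and O4: C11 is bonded to C6, O4 is bonded to C7, and the two bridge atoms are bonded to each other. C11 also carries a carbonyl oxygen, and with O4 it forms an ester group.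

Now the substituents. C6 and C7 each carry one hydrogen, and each is a ring atom that holds the bridge. The ring neighbours of C6 are C9, which bears the methoxy group, and C2, which bears a hydrogen. The ring neighbours of C7 are C3 and C8, and each of these bears a methyl group. The methoxy group therefore stands next to the carbon end of the bridge, while both methyl groups stand next to the oxygen end. C11 and O4 bear no substituent beyond the atoms already named.

Two bonds break in this step: C6-C11, a carbon-carbon bond, and C7-O4, a carbon-oxygen bond. With these two bonds gone, the bridge comes away as carbon dioxide, made of C11, O4 and the carbonyl oxygen, and O4-C11 rises to a double bond. The six ring carbons stay joined in the same sequence and make up the benzene ring of the product on the right. C6-C2, C6-C9, C8-C7 and C7-C3 are drawn single on the left and are ring bonds of that benzene ring on the right. C2-C8 and C9-C3 are ring bonds of it as well. The methoxy group stays on C9, the methyl groups stay on C3 and C8, and the hydrogens stay on C2, C6 and C7. In the product, C3 with its methyl group is a direct neighbour of C9, and C8 with its methyl group stands opposite C9 in the ring.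

Energies are electronic, at B3LYP-D3(BJ)/def2-SVP in the gas phase, counted from the minimum at the reactant end of the path; how far a bond has come means the share made of its change in Wiberg bond order between the path's two ends. This step's barrier is 11.4 kcal/mol and its reaction energy -52.6 kcal/mol. At the saddle point C6-C11 measures 1.68 Å (bond order 0.73) and C7-O4 measures 1.93 Å (bond order 0.45). There the two breaking bonds have come 34% of their way on the mean; in its class, 372 steps computed alike, the median is 39% and eight of ten lie between 36% and 41%: this step lies under the lower end of that span. Of these steps the half with a reaction energy of -53.4 kcal/mol or under has its saddle points at a median of 39%, the other half at 39%: within a point of each other: in this class the two halves do not part; this step is of the less downhill half. Three classes, computed alike and ordered by their median reaction energies, each with that median and, behind it, the median of how far the bonds have come at its saddle points: this step's class, 372 steps: -53.4 kcal/mol, 39%; a 1,3-shift of boron from carbon to oxygen in an alpha-boryl ketone, 65 steps: -15.1 kcal/mol, 51%; a 1,5-electrocyclisation of a vinyldiazo compound to a 3H-pyrazole, 81 steps: -4.2 kcal/mol, 41%. Over the steps of this step's class the bond in C6-C11's place is the further along at the saddle point in 0 of every 100, the one in C7-O4's place in 83; in 17 the two are level or no call can be made; in this step C7-O4 is the further along. On a next step of this step's class allow for 3 points to either side of the class's median: eight of ten or more of its steps lie within that. At the more reliable ωB97M-V/def2-TZVP the median reaction energy for the 1,5-electrocyclisation of a vinyldiazo compound to a 3H-pyrazole would be about -11 kcal/mol in place of -4.2 kcal/mol.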